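In `N#CC1=CC(=O)[CH:1]=[CH:3]C1=O.FC(F)(F)[C:9](=[O:4])[O:6][OH:2]>>N#CC1=CC(=O)[C@H:1]2[C@@H:3](C1=O)[O:2]2.FC(F)(F)[C:9]([OH:4])=[O:6]`, the bonds that have to be made are C1-O2, C3-O2 and H2-O4, and the bonds that have to be broken are O2-H2 and O2-O6. The step drawn here, read from left to right, is an epoxidation of an alkene by a peracid (the Prilezhaev reaction). The alkene is a para-benzoquinone with a cyano group on one ring carbon. Its six-membered ring holds two ketone carbonyl groups and two carbon-carbon double bonds. C1 and C3 are the ring carbons of the double bond that carries no cyano group; each bears one hydrogen and is bonded to a carbonyl carbon. The carbonyl carbon on C3 is bonded in turn to the ring carbon with the cyano group, and the carbonyl carbon on C1 to a ring carbon with a hydrogen. The peracid is trifluoroperacetic acid: C9 carries a trifluoromethyl group, a double bond to O4 and a single bond to O6, and O6 is bonded to O2, which bears H2. O2 leaves O6 and passes to the alkene, where it bridges C1 and C3. C1-C3 drops to a single bond. H2 passes from O2 to O4. C9-O4 drops to a single bond, and O6-C9 rises to a double bond. The acid on the product side is trifluoroacetic acid, with O4 as its hydroxyl oxygen and O6 as its carbonyl oxygen. The epoxide on the product side has a three-membered ring with one oxygen, fused to the six-membered ring of the quinone. C1 and C3 are drawn there as stereocentres. The geometries come from B3LYP-D3(BJ)/def2-SVP and stay the same at both levels; all energies are electronic energies in the gas phase; each reaction energy is taken between the separate, relaxed molecules of the two sides. This step's reaction energy is -43.4 kcal/mol at B3LYP-D3(BJ)/def2-SVP and -41.0 kcal/mol at B3LYP-D3(BJ)/def2-TZVP: a shift of +2.4 kcal/mol. In this class, with 503 steps counted, the same change of level shifts the reaction energy by +2.8 kcal/mol in the median, by +2.3 kcal/mol to +3.4 kcal/mol in eight of ten; this step is among those counted and lies inside that span. With a further step of this class in hand, the estimate of the reaction energy at B3LYP-D3(BJ)/def2-TZVP is the value at B3LYP-D3(BJ)/def2-SVP plus 2.8 kcal/mol, usually to within 0.6 kcal/mol, as far as that span reaches from the median; the margin tells how well the one level can stand in for the other in this class, not how accurate either is. Worked on this step, -43.4 kcal/mol plus 2.8 kcal/mol makes -40.6 kcal/mol, against -41.0 kcal/mol at B3LYP-D3(BJ)/def2-TZVP; the two values lie 0.4 kcal/mol apart, inside the margin.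

How often such an estimate holds was counted on some computed cases of the class; for further cases it may hold less often.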